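`O=[C:8]1[CH2:9][C@@:3](c2ccccc2)(c2ccc(Cl)cc2)[O:7]1`

The case turns on one ring carbon. C3 carries two aryl groups, a phenyl ring and a second phenyl ring with chlorine at the para position. Within the lactone ring, C3 is bonded to the oxygen O7 and to the methylene carbon C9, which bears two hydrogens. C9 is joined in turn to the carbonyl carbon C8, and C8 closes the ring through its bond to O7 while also carrying the exocyclic carbonyl oxygen. The ring of the lactone as drawn has four members. Both aryl rings stand outside it. C3 is a stereocentre as drawn, and in the alkene it is one end of a double bond, with both aryl rings still attached.

The reaction as drawn is `O=[C:8]1[CH2:9][C@@:3](c2ccccc2)(c2ccc(Cl)cc2)[O:7]1>>O=[C:8]=[O:7].Clc1ccc([C:3](c2ccccc2)=[CH2:9])cc1`.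

As drawn, from left to right, this step is a loss of carbon dioxide from a beta-lactone ([2+2] cycloreversion to an alkene).

Two ring bonds break, C3-O7 and C9-C8. C9-C3 rises to a double bond, and O7-C8 rises to a double bond. C8 and O7 leave with the carbonyl oxygen as carbon dioxide, and C3 and C9 stay behind as the two ends of the alkene.

The forecaster reasoned that C3 would be the decisive site. It thought that positive charge developing there would be spread over the two aryl rings. It expected the chlorine to matter little, with the two aryl groups doing the work. The departing carboxylate-like unit should be stabilised by its carbonyl oxygen. The forecaster concluded that the carbon-oxygen bond should loosen ahead of the carbon-carbon bond. That cheaper cleavage should bring the barrier down from that of an unsubstituted lactone. The transition state should sit near the middle of the path. There the carbon-oxygen bond would be long and the carbon-carbon bond would be largely intact. The forecaster expected a single stage with one transition state and no intermediate in between.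

Now the path itself, taken from the lactone end toward the alkene and carbon dioxide. What follows is electronic energy at B3LYP-D3(BJ)/def2-SVP in the gas phase wherever nothing else is named, with each barrier counted from the minimum at the reactant end of the path. The charges are IAO charges and the bond orders are of Wiberg's kind, in the IAO basis.

Attention belongs on the two ring bonds that must break, C9-C8 and C3-O7, and the same pair is read at each point along the way. 3% into the stretch of the path in which the bonds change, the electronic energy at B3LYP-D3(BJ)/def2-SVP in the gas phase stands at 7.6 kcal/mol above the minimum at the reactant end of the path; C9-C8 is 1.51 Å long (bond order 0.94), C3-O7 is 1.64 Å long (0.78).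

The next place to look is the top of the energy profile. Where along the stretch does it lie, and what do the two ring bonds look like there? The transition state comes at 56% of the stretch of the path in which the bonds change. 56% into the stretch of the path in which the bonds change, the electronic energy at B3LYP-D3(BJ)/def2-SVP in the gas phase stands at 26.9 kcal/mol above the minimum at the reactant end of the path; C9-C8 is 1.67 Å long (bond order 0.71), C3-O7 is 2.30 Å long (0.13). The blind forecast that the transition state would be central holds: judged by how far the bond changes have come, the transition state is central.

How high is this saddle point? The calculation gives a barrier of 26.9 kcal/mol in electronic energy above the minimum at the reactant end of the path at B3LYP-D3(BJ)/def2-SVP in the gas phase. Beside it stands a barrier of 34.5 kcal/mol in electronic energy above the minimum at the reactant end of the path at ωB97M-V/def2-TZVP//B3LYP-D3(BJ)/def2-SVP in the gas phase. The blind forecast of 27.0 kcal/mol for the barrier in electronic energy above the minimum at the reactant end of the path at B3LYP-D3(BJ)/def2-SVP in the gas phase came out 0.1 kcal/mol too high, which counts as a hit.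

Do the two ring bonds change together, or one after the other? The place to read this is the position at which each reaches its midpoint. C3-O7 is half changed at 35% of the stretch of the path in which the bonds change, whereas C9-C8 is half changed at 67% of that stretch. At the transition state, C9-C8 is less advanced than C3-O7. The blind forecast that C3-O7 would change before C9-C8 along the path holds: along the path C3-O7 changes before C9-C8.

The shape of the path remains to be settled. The forecast that the path would run in one stage holds: the path runs in one stage.

One further point lies beyond the saddle point, and the same two ring bonds are the ones to read there. 77% into the stretch of the path in which the bonds change, the electronic energy at B3LYP-D3(BJ)/def2-SVP in the gas phase stands at 16.7 kcal/mol above the minimum at the reactant end of the path; C9-C8 is 1.94 Å long (bond order 0.31), C3-O7 is 2.45 Å long (0.03). The point at 77% of that stretch is not the path's end: its energy stands 34.0 kcal/mol above the minimum at the product end of the path. The step has a reaction energy of -17.3 kcal/mol in electronic energy between the minima at the two ends of the path at B3LYP-D3(BJ)/def2-SVP in the gas phase.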